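Let us start with what the forecaster had in front of it: the two drawn molecules, the list of bonds that change, and the question. It had no geometry, no energy and no bond order from any calculation. We put the same drawing on the board: `Br[C:2](=[CH2:4])[CH:7]=[O:9].C1[CH:1]=[CH:6]1>>Br[C:2]1=[CH:7][O:9][C@@H:6]2C[C@@H:1]2[CH2:4]1`. To name things, partner A is `[CH2:4]=[C:2](Br)[CH:7]=[O:9]`, which bears C2, C4, C7 and O9, and partner B is `[CH:6]1=[CH:1]C1`, which bears C1 and C6. Reading the drawing, C4-C1 forms and O9-C6 forms, and the product carries a six-membered ring joined to the three-membered one.

How did the reasoning go from there? The forecaster reasoned that the bromine and the carbonyl group leave the four-atom partner short of electrons, so that electrons should flow into it from the ring alkene. It expected the ring alkene to be an unusually willing partner, and it thought that bending this alkene toward the product shape should cost little. The forecaster assumed that the complex of the two molecules lies somewhat below the separated molecules, which would add to a barrier counted from that complex. For the geometry, it expected the carbon-carbon contact to be the leading one, and it thought that oxygen should be the poorer partner for the initial interaction. The carbon-oxygen distance was therefore expected to be the longer of the two at the saddle point. The forecaster argued that much energy should be released when two new sigma bonds form, and that the saddle point should therefore come early.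

Now we turn to the calculation, geometry first. The reacting atoms form a ring of six at the saddle point, in the exo arrangement, and the vibrational analysis there shows a single imaginary frequency of 415i cm-1. For the carbon-carbon contact the optimised structure has a C4-C1 distance of 2.13 Å at the transition state. The forecast of 2.20 Å for C4-C1 is 0.07 Å longer than the calculated value and counts as a hit. On the oxygen side we find an O9-C6 distance of 2.30 Å. As to that distance, the forecast of 2.60 Å for O9-C6 is 0.30 Å longer than the calculated value.

Next we ask how much bonding sits in those distances, and we need a convention: by bond order is meant the Wiberg bond order in the IAO basis, by charge the IAO charge, at B3LYP-D3(BJ)/def2-SVP. With that in hand, the bond order of C4-C1 at the transition state, 0.36, is larger than that of O9-C6, 0.19. Measured against the product, the two forming bonds have made 28% of their change in bond order on average at the transition state. On where the saddle point sits along the path: the blind forecast that the transition state would be early holds: the transition state is early.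

That leaves the energies. One more convention goes on the board: energies are given in electronic energy at ωB97M-V/def2-TZVP//B3LYP-D3(BJ)/def2-SVP in the gas phase, unless something else is named, and a barrier is counted from the complex of the two partners. From minimum to minimum the calculation gives a reaction energy in electronic energy between the minima at the two ends of the path at ωB97M-V/def2-TZVP//B3LYP-D3(BJ)/def2-SVP in the gas phase that comes to -53.6 kcal/mol. Splitting the saddle point into its two pieces, we note 10.2 kcal/mol of electronic energy to distort partner A into its transition-state shape at B3LYP-D3(BJ)/def2-SVP in the gas phase. The other piece needs 7.1 kcal/mol of electronic energy to distort partner B into its transition-state shape at B3LYP-D3(BJ)/def2-SVP in the gas phase. Against these stands an electronic interaction energy of -9.4 kcal/mol between the two distorted partners at the transition state at B3LYP-D3(BJ)/def2-SVP in the gas phase. The climb itself comes out as an 18.1 kcal/mol barrier in electronic energy above the complex of the two partners at ωB97M-V/def2-TZVP//B3LYP-D3(BJ)/def2-SVP in the gas phase. The blind forecast of 18.0 kcal/mol for the barrier in electronic energy above the complex of the two partners at ωB97M-V/def2-TZVP//B3LYP-D3(BJ)/def2-SVP in the gas phase lies 0.1 kcal/mol under the calculated value and counts as a hit.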